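`O=C[C@H]1C[C@H:8]2[CH:2]=[N:6][C@@H:1]1[N:7]=[N:9]2`

What sits on the reacting atoms? C1 carries N6 and N7 and is bonded to the ring carbon that bears the aldehyde group. C8 carries N9 and C2, and its third neighbour is a methylene carbon. The step as drawn runs `O=C[C@H]1C[C@H:8]2[CH:2]=[N:6][C@@H:1]1[N:7]=[N:9]2>>O=C[C@H]1C[CH:8]=[CH:2][N:6]=[CH:1]1.[N:9]#[N:7]`. The step drawn here, read from left to right, is a retro-Diels-Alder loss of dinitrogen from the bicyclic adduct of an azine and an alkene.

Which bonds have to change? C8-N9 breaks and N7-C1 breaks, and N7 and N9 leave as dinitrogen. In the remaining ring, C8-C2 rises to a double bond, C1-N6 rises to a double bond and N6-C2 drops to a single bond.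

What could be argued from the drawing alone? The forecaster reasoned that the opened cage, the new triple bond and the conjugation of the product ring would all pay toward the reaction energy. It reasoned that both breaking bonds would have to stretch before the triple bond repaid anything. The forecaster thought that N6 should donate into the breaking N7-C1 bond and ease the climb.

Any figure needs its terms named. Barriers are counted from the reactant at its lowest located minimum; unless something else is named they are given in electronic energy, in the gas phase, at ωB97M-V/def2-TZVP//B3LYP-D3(BJ)/def2-SVP. How high, then, is the saddle point? The calculation gives a barrier in electronic energy above the reactant at its lowest located minimum at ωB97M-V/def2-TZVP//B3LYP-D3(BJ)/def2-SVP in the gas phase that comes to 11.4 kcal/mol. The blind forecast of 31.0 kcal/mol for the barrier in electronic energy above the reactant at its lowest located minimum at ωB97M-V/def2-TZVP//B3LYP-D3(BJ)/def2-SVP in the gas phase lies 19.6 kcal/mol over the calculated value.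

A sceptic asks next whether the count could start elsewhere. A second zero yields a barrier in electronic energy above the minimum at the reactant end of the path at ωB97M-V/def2-TZVP//B3LYP-D3(BJ)/def2-SVP in the gas phase that comes to 11.4 kcal/mol.

What do other levels give on the same structures? On the geometries optimised at B3LYP-D3(BJ)/def2-SVP, the saddle point's and those of the minima on both sides, the barrier in electronic energy above the reactant at its lowest located minimum in the gas phase comes to 7.7 kcal/mol at B3LYP-D3(BJ)/def2-SVP, 11.8 kcal/mol at ωB97X-D/6-311+G(d,p), 12.7 kcal/mol at ωB97X-D/def2-SVP, 11.6 kcal/mol at ωB97X-D/def2-TZVP and 11.4 kcal/mol at ωB97M-V/def2-TZVP. How far does each stand from the geometry's own level? Set against B3LYP-D3(BJ)/def2-SVP, ωB97X-D/def2-SVP//B3LYP-D3(BJ)/def2-SVP raises the barrier, counted from the reactant at its lowest located minimum, by 5.0 kcal/mol, both in electronic energy in the gas phase. On the second comparison, set against B3LYP-D3(BJ)/def2-SVP, ωB97X-D/def2-TZVP//B3LYP-D3(BJ)/def2-SVP raises the barrier, counted from the reactant at its lowest located minimum, by 3.9 kcal/mol, both in electronic energy in the gas phase. On the third, set against B3LYP-D3(BJ)/def2-SVP, ωB97X-D/6-311+G(d,p)//B3LYP-D3(BJ)/def2-SVP raises the barrier, counted from the reactant at its lowest located minimum, by 4.1 kcal/mol, both in electronic energy in the gas phase.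

What does a surrounding continuum do to the climb? Going from the gas phase to a conductor-like polarizable continuum model of toluene at B3LYP-D3(BJ)/def2-SVP, in electronic energy, raises the barrier, counted from the reactant at its lowest located minimum, by 1.1 kcal/mol. A second model of that solvent comes next, and going from the gas phase to the SMD (solvation model based on density) continuum model of toluene at B3LYP-D3(BJ)/def2-SVP, in electronic energy, raises the barrier, counted from the reactant at its lowest located minimum, by 1.3 kcal/mol. Then the other solvent: going from the gas phase to a conductor-like polarizable continuum model of acetonitrile at B3LYP-D3(BJ)/def2-SVP, in electronic energy, raises the barrier, counted from the reactant at its lowest located minimum, by 1.9 kcal/mol. Its second model completes the set, and going from the gas phase to the SMD (solvation model based on density) continuum model of acetonitrile at B3LYP-D3(BJ)/def2-SVP, in electronic energy, raises the barrier, counted from the reactant at its lowest located minimum, by 2.5 kcal/mol.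

Where does the step lead? The step shows a reaction energy of -31.8 kcal/mol in electronic energy between the minima at the two ends of the path at B3LYP-D3(BJ)/def2-SVP in the gas phase. The path has a reaction energy of -33.6 kcal/mol in electronic energy between the minima at the two ends of the path at ωB97M-V/def2-TZVP//B3LYP-D3(BJ)/def2-SVP in the gas phase. The two sides have a reaction energy of -32.4 kcal/mol in electronic energy between the separate, relaxed molecules of the two sides at ωB97M-V/def2-TZVP//B3LYP-D3(BJ)/def2-SVP in the gas phase. The blind forecast of -48.0 kcal/mol for the reaction energy in electronic energy between the separate, relaxed molecules of the two sides at ωB97M-V/def2-TZVP//B3LYP-D3(BJ)/def2-SVP in the gas phase lies 15.6 kcal/mol under the calculated value.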